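The first reaction is drawn as `O[CH:11]=[O:4].C/[CH:8]=[C:1](/C)N>>C[C@H:8]1[C@@H:11](O)[O:4][C@@:1]1(C)N`. C11 is the carbon of formic acid: it bears one hydrogen and a hydroxyl group, and it is double-bonded to O4, the carbonyl oxygen. The partner is an alkene that carries an amino group. C8 is the alkene carbon with one hydrogen and one methyl group. C1 is the alkene carbon at the other end of the double bond, and it bears a methyl group and the amino group.

The second reaction is drawn as `C=[C:5]=[N:2]/[N:12]=[C:10](\C)N>>C=[C:5]1[N:2]=[N:12][C:10]1(C)N`. Here one open chain stands on the left of the arrow. C5 is the central carbon of a cumulated stretch: it has a double bond to a terminal methylene carbon and a double bond to N2. N2 is joined by a single bond to N12. N12 has a double bond to C10, and C10 bears a methyl group and an amino group. Read along the chain, the labelled atoms run C5, N2, N12, C10.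

Now the acid and the alkene across their arrow. Two bonds form. C8-C11 is a new carbon-carbon bond, and C1-O4 is a new carbon-oxygen bond. C1-C8 drops to a single bond, and C11-O4 drops to a single bond. The labelled atoms are then linked in a closed loop that runs C8, C11, O4, C1 and back to C8. The result is a four-membered ring of three carbons and one oxygen.

Every group stays on the atom that bore it. C11 keeps its hydrogen and its hydroxyl group, and it is now a ring carbon bonded to O4. C8 keeps its hydrogen and its methyl group. C1 keeps its methyl group and its amino group, and it now has four single bonds, one of them to O4. The carbonyl group and the alkene are gone, and a saturated ring stands in their place. The drawing of the product also fixes a configuration at C8, C11 and C1: three stereocentres, where the two starting molecules have none.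

The chain changes in another way. One bond forms: C10-C5, which links the two ends of the labelled stretch. C10-N12 drops to a single bond, and N2-C5 drops to a single bond. N12-N2 rises to a double bond. The loop runs C5, N2, N12, C10 and back to C5, a four-membered ring of two carbons and two nitrogens.

At the end of the second reaction, C10 is a ring carbon with four single bonds, and it still bears its methyl group and its amino group. C5 still has its double bond to the methylene carbon, and that double bond now stands outside the ring. Inside the ring lies a new nitrogen-nitrogen double bond.

Now the two side by side, as drawn. Neither starting structure holds a ring, and each product holds a four-membered one. In each reaction a carbon that bears a methyl group and an amino group starts with a double bond and ends as a ring carbon with four single bonds. The calculation also places the reacting atoms of each reaction in a ring of four atoms at the transition state.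

The drawings part in much else. One ring holds an oxygen, and the other holds two adjacent nitrogens. One ring bears a hydroxyl group, and the other bears an outer methylene group. Two bonds form in the first reaction and one in the second. The acid and the alkene start with two double bonds between them, and their product has none. The chain starts with three double bonds, and its product has two.

Counting the molecules on the left of each arrow, the first reaction starts from two molecules, the second reaction from one; in neither is a hydrogen among the atoms whose bonds form or break.

The level is ωB97M-V/def2-TZVP on geometries from B3LYP-D3(BJ)/def2-SVP in the gas phase throughout; the first reaction's barriers are counted from the separated molecules, the second's from the minimum at the reactant end of the path.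

Temperature 298.15 K; zero-point and thermal terms from a frequency calculation at B3LYP-D3(BJ)/def2-SVP.

From electronic energy to free energy, the first reaction's barrier in kcal/mol reads 35.5 (electronic energy), 36.7 (zero-point energy added), 35.7 (enthalpy), 49.6 (free energy, harmonic, 1 atm), 47.7 (free energy, low modes after Grimme, 1 M).

From electronic energy to free energy, the second reaction's barrier in kcal/mol reads 42.8 (electronic energy), 42.2 (zero-point energy added), 41.6 (enthalpy), 43.5 (free energy, harmonic, 1 atm), 42.9 (free energy, low modes after Grimme, 1 M).

Moving the standard state from 1 atm to 1 M lowers the free-energy barrier by 1.9 kcal/mol at 298.15 K (RT ln 24.46) where two molecules become one saddle point, as in the first reaction, and leaves it as it is where one species goes in, as in the second reaction.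

The low modes' treatment after Grimme moves the first reaction's barrier by about 0.0 and the second's by about -0.5 kcal/mol in the last step, apart from the standard state.

Set the acid with its alkene partner beside the open chain, and the second reaction's barrier is the higher by 7.3 kcal/mol in electronic energy and the lower by 4.8 kcal/mol in free energy (low modes after Grimme, 1 M): the two have changed places.

On one side of the comparison two molecules join into a ring, and on the other one chain closes on itself.

Zero-point energy changes the first reaction's barrier less the second's by +1.8, the step to enthalpy by -0.4, the step to free energy by +12.0 and the last step by -1.3 kcal/mol: +12.1 kcal/mol in all, from -7.3 kcal/mol in electronic energy to +4.8 kcal/mol in free energy (low modes after Grimme, 1 M); a plus raises the first reaction's barrier against the second's.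

The largest of the four parts is that of the step to free energy; what the step to free energy gives, the last step takes back in part.

For the pair that ends as one ring and the chain that ends as one ring, from enthalpy to free energy (harmonic, 1 atm) the first reaction's barrier shifts by +13.9 and the second reaction's by +1.9 kcal/mol; 12.0 kcal/mol lies between the two steps, and the higher one is the first reaction's.

Two molecules are one structure at the saddle point of the first reaction. The first reaction's step from enthalpy to free energy (harmonic, 1 atm), +13.9 kcal/mol, by its parts: +10.7 from translation, +5.5 from rotation, -2.3 kcal/mol from vibrations.

One molecule is still one structure at the saddle point of the second reaction. Of the second reaction's step of +1.9 kcal/mol from enthalpy to free energy (harmonic, 1 atm), translation gives 0.0, rotation +0.2, the vibrations +1.7 kcal/mol.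

Between the pair and the lone chain, of the two steps from enthalpy to free energy, the motion of whole molecules (translation and rotation) gives +16.2 in the first reaction and +0.2 kcal/mol in the second reaction: in the first reaction the vibrations give back a part of what the lost motion costs.

Here, with a pair of molecules going in on one side and a lone chain on the other, the step from enthalpy to free energy is the higher for the reaction from two molecules, as in 100 of 100 pairs of this kind.

At the saddle point the two partners are one structure: what were free motions of two whole molecules are vibrations of one; that costs entropy, and so free energy at 298.15 K.

With the two rings closing from their open starting structures, adding zero-point energy moves the second reaction's barrier by -0.6 and the first reaction's by +1.2 kcal/mol: the second reaction's step is the lower by 1.8 kcal/mol.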